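Let us begin with what is on the board. The diazo molecule is `COC(=O)[C:7](C)=[N+:2]=[N-:9]`: C7 carries a methyl group and an ester group, and it is bonded to N2, which is bonded in turn to the terminal N9. N2 bears the positive formal charge and N9 the negative one. The other molecule is `Br[C:5]#[CH:4]`, a triple bond between C4 and C5, with bromine on C5 and hydrogen on C4.

We have to join these two at both ends. Two new bonds form and a ring of five atoms closes: C7, N2, N9 and the two alkyne carbons. Whichever way we draw it, C7-N2 drops to a single bond, and the triple bond C5-C4 drops to a double bond. In both products C7 is a ring atom bonded to N2, the methyl group, the ester group and one alkyne carbon. The bromine stays on its carbon throughout.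

The fork lies in which alkyne carbon goes where. On the path we call substituted carbon at carbon, C7-C5 forms and N9-C4 forms: `COC(=O)[C:7](C)=[N+:2]=[N-:9].Br[C:5]#[CH:4]>>COC(=O)[C@:7]1(C)[N:2]=[N:9][CH:4]=[C:5]1Br`. On the path we call substituted carbon at nitrogen, C7-C4 forms and N9-C5 forms: `COC(=O)[C:7](C)=[N+:2]=[N-:9].Br[C:5]#[CH:4]>>COC(=O)[C@:7]1(C)[N:2]=[N:9][C:5](Br)=[CH:4]1`. The two products, `COC(=O)[C@:7]1(C)[N:2]=[N:9][CH:4]=[C:5]1Br` and `COC(=O)[C@@:7]1(C)[CH:4]=[C:5](Br)[N:9]=[N:2]1`, are drawn from the same atoms, with the bromine-bearing carbon bonded to C7 in one ring and to N9 in the other.

Let us give the forecaster its turn. The forecaster pictured C7 as the nucleophilic end of the dipole and N9 as the electrophilic end. It reasoned that bromine would polarise the triple bond and give C5 the stronger positive character. The forecaster thought that C7 should reach for C5 while N9 should reach for C4. The reverse pairing would put the electron-poor nitrogen next to the bromine-bearing carbon, and the forecaster judged that a mismatch. Bromine next to the methyl and ester groups on C7 would cost some room, but the forecaster judged that the electronic match would outweigh this. The forecaster expected that the substituted carbon at carbon path would have the lower barrier.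

Barriers are counted from the separated molecules; unless something else is named they are given in electronic energy, in the gas phase, at ωB97M-V/def2-TZVP//B3LYP-D3(BJ)/def2-SVP. On the two barriers, the blind forecast that the substituted carbon at carbon path would have the lower barrier does not hold: the barrier in electronic energy above the separated molecules at ωB97M-V/def2-TZVP//B3LYP-D3(BJ)/def2-SVP in the gas phase on the substituted carbon at nitrogen path, 16.5 kcal/mol, and that on the substituted carbon at carbon path, 16.6 kcal/mol, are about the same.

Now we walk each path to its saddle point and ask how far the new bonds have come there. By bond order is meant the Wiberg bond order in the IAO basis, at B3LYP-D3(BJ)/def2-SVP. We take the substituted carbon at carbon path to begin with. Its saddle point shows 2.29 Å for C7-C5 and 2.25 Å for N9-C4 at the transition state of the substituted carbon at carbon path. By bond order, C7-C5 has covered 28% of the way to its product bond order, and N9-C4 has covered 25% of the way to its product bond order.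

We put the same questions to the substituted carbon at nitrogen path, where the alkyne carbons have swapped partners. Here the optimised structure has 2.24 Å for C7-C4 and 2.31 Å for N9-C5 at the transition state of the substituted carbon at nitrogen path. By bond order, C7-C4 has covered 29% of the way to its product bond order, and N9-C5 has covered 23% of the way to its product bond order. As for where the saddle points lie along the way, the transition state is early in both paths.

Back to the heights, with both structures in front of us. Set side by side, the barrier in electronic energy above the separated molecules at ωB97M-V/def2-TZVP//B3LYP-D3(BJ)/def2-SVP in the gas phase of the substituted carbon at carbon path and that of the substituted carbon at nitrogen path lie 0.1 kcal/mol apart, which counts as about the same. The substituted carbon at nitrogen path and the substituted carbon at carbon path lie too close to name a winner.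

What of the far side of the two saddle points, where the rings are closed? The reaction energy in electronic energy between the separate, relaxed molecules of the two sides at ωB97M-V/def2-TZVP//B3LYP-D3(BJ)/def2-SVP in the gas phase on the substituted carbon at nitrogen path, -53.2 kcal/mol, and that on the substituted carbon at carbon path, -54.0 kcal/mol, are about the same. We go back to the same two structures for one further pair of barriers: the barrier in electronic energy above the separated molecules at B3LYP-D3(BJ)/def2-SVP in the gas phase on the substituted carbon at nitrogen path, 13.2 kcal/mol, and that on the substituted carbon at carbon path, 12.6 kcal/mol, are about the same.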